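A: Two bonds are at stake in `CC(=O)Oc1ccc[c:9]([O:5][C:1](C)=[S:4])c1>>CC(=O)Oc1ccc[c:9]([S:4][C:1](C)=[O:5])c1`: C9-S4 forms and C9-O5 breaks.

B: That covers the ring carbon. What happens at C1, which carries the methyl group on both sides?

A: As drawn, O5-C1 rises to a double bond and C1-S4 drops to a single bond. The ring carbon C9 trades O5 for S4. The ester group on the ring, with one ring carbon between it and C9, is drawn alike on both sides.

A: As drawn, from left to right, this step is a 1,3 shift of an aryl group from oxygen to sulfur in O-aryl thiono compounds.

B: Where do the structures come from?

A: The saddle point and the minima on both sides were optimised at B3LYP-D3(BJ)/def2-SVP, and every other level is a single point on those geometries.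

B: Then two questions are open. How high does the saddle point stand above the reactant? And how far does that height differ from one level to another?

A: Unless something else is named, barriers are counted from the reactant at its lowest located minimum and given in electronic energy, in the gas phase, at B3LYP-D3(BJ)/def2-SVP.

B: Give me the shifts before any barrier. Begin with B3LYP/6-31G(d).

A: In electronic energy in the gas phase, the change from B3LYP-D3(BJ)/def2-SVP to B3LYP/6-31G(d)//B3LYP-D3(BJ)/def2-SVP moves the barrier, counted from the reactant at its lowest located minimum, by 0.0 kcal/mol: the two values count as about the same.

B: Now PBE0-D3(BJ)/def2-SVP.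

A: In electronic energy in the gas phase, the change from B3LYP-D3(BJ)/def2-SVP to PBE0-D3(BJ)/def2-SVP//B3LYP-D3(BJ)/def2-SVP moves the barrier, counted from the reactant at its lowest located minimum, by 0.9 kcal/mol: the two values count as about the same.

B: And PBE0-D3(BJ)/def2-TZVP?

A: In electronic energy in the gas phase, the change from B3LYP-D3(BJ)/def2-SVP to PBE0-D3(BJ)/def2-TZVP//B3LYP-D3(BJ)/def2-SVP lowers the barrier, counted from the reactant at its lowest located minimum, by 1.1 kcal/mol.

B: That leaves M06-2X/6-311+G(d,p).

A: In electronic energy in the gas phase, the change from B3LYP-D3(BJ)/def2-SVP to M06-2X/6-311+G(d,p)//B3LYP-D3(BJ)/def2-SVP raises the barrier, counted from the reactant at its lowest located minimum, by 4.2 kcal/mol.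

B: Now the barriers themselves, in that order, opening with the level of the optimisation.

A: The calculation gives a barrier that comes to 41.7 kcal/mol above the reactant at its lowest located minimum, in electronic energy at B3LYP-D3(BJ)/def2-SVP in the gas phase.

B: And the single points?

A: They start with a barrier that comes to 41.7 kcal/mol above the reactant at its lowest located minimum, in electronic energy at B3LYP/6-31G(d)//B3LYP-D3(BJ)/def2-SVP in the gas phase. Next comes a barrier that comes to 42.6 kcal/mol above the reactant at its lowest located minimum, in electronic energy at PBE0-D3(BJ)/def2-SVP//B3LYP-D3(BJ)/def2-SVP in the gas phase. Then we have a barrier that comes to 40.6 kcal/mol above the reactant at its lowest located minimum, in electronic energy at PBE0-D3(BJ)/def2-TZVP//B3LYP-D3(BJ)/def2-SVP in the gas phase. The last of them yields a barrier that comes to 45.9 kcal/mol above the reactant at its lowest located minimum, in electronic energy at M06-2X/6-311+G(d,p)//B3LYP-D3(BJ)/def2-SVP in the gas phase.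

B: What about the two ends of the path? The product has sulfur on the ring and a carbon-oxygen double bond at C1. Where does it lie against the reactant?

A: Computed, the step has a reaction energy that comes to -10.7 kcal/mol between the reactant and the product, each at its lowest located minimum, in electronic energy at B3LYP-D3(BJ)/def2-SVP in the gas phase. Beside that stands a reaction energy that comes to -9.7 kcal/mol between the reactant and the product, each at its lowest located minimum, in electronic energy at B3LYP/6-31G(d)//B3LYP-D3(BJ)/def2-SVP in the gas phase. Next comes a reaction energy that comes to -10.8 kcal/mol between the reactant and the product, each at its lowest located minimum, in electronic energy at PBE0-D3(BJ)/def2-SVP//B3LYP-D3(BJ)/def2-SVP in the gas phase. Then we have a reaction energy that comes to -13.5 kcal/mol between the reactant and the product, each at its lowest located minimum, in electronic energy at PBE0-D3(BJ)/def2-TZVP//B3LYP-D3(BJ)/def2-SVP in the gas phase. The series closes with a reaction energy that comes to -11.0 kcal/mol between the reactant and the product, each at its lowest located minimum, in electronic energy at M06-2X/6-311+G(d,p)//B3LYP-D3(BJ)/def2-SVP in the gas phase.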